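`O=[C:1]=[CH:3]C(F)(F)F.FC(F)(F)c1cccc([CH:4]=[O:2])c1>>O=[C:1]1[C@H:3](C(F)(F)F)[C@@H:4](c2cccc(C(F)(F)F)c2)[O:2]1`

`O=[C:1]=[CH:3]F.FC(F)(F)c1cccc([CH:4]=[O:2])c1>>O=[C:1]1[C@@H:3](F)[C@H:4](c2cccc(C(F)(F)F)c2)[O:2]1`

As drawn, from left to right, either reaction is a [2+2] cycloaddition of a ketene with a carbonyl compound to a beta-lactone.

The trifluoromethyl member and the fluoro member share one carbonyl partner: a benzaldehyde that carries a trifluoromethyl group on the ring, meta to the aldehyde group. That aldehyde group supplies C4 and O2, and C4 also bears one hydrogen and the aryl ring. The trifluoromethyl group on the ring is common to both members and sits on no reacting atom. The second partner in each reaction is a ketene, in which C1 is doubly bonded to its own oxygen and to C3. In both members, C3-C4 forms and C1-O2 forms. No bond is drawn as breaking: C3-C1 drops to a single bond, and C4-O2 drops to a single bond. The one group that is changed stands on C3, beside a single hydrogen. In the trifluoromethyl member, C3 bears a trifluoromethyl group, attached through its carbon; in the fluoro member, C3 bears a single fluorine atom. Either group sits directly on an atom of the new bond C3-C4, and C3 is also bonded to C1. Each product contains a four-membered ring of three carbons and one oxygen. That ring runs from C1 through C3 and C4 to O2, which closes it back onto C1. C1 keeps its oxygen outside the ring as a carbonyl group, C3 holds the varied group, and C4 holds the aryl ring.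

Two barriers that lie 1.0 kcal/mol or less apart count as too close to call; both levels use one set of geometries, optimised at B3LYP-D3(BJ)/def2-SVP; both members' barriers are counted from the separated molecules; the kind of energy and the medium stay the same throughout: electronic energy, in the gas phase.

At B3LYP/def2-SVP, the trifluoromethyl member has a barrier of 21.7 kcal/mol and the fluoro member one of 9.8 kcal/mol, a gap of 11.9 kcal/mol with the fluoro member as the lower.

At B3LYP-D3(BJ)/def2-SVP the calculation gives 16.9 kcal/mol for the trifluoromethyl member and 5.7 kcal/mol for the fluoro member: the fluoro member has the lower barrier, by 11.2 kcal/mol.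

Going from B3LYP/def2-SVP to B3LYP-D3(BJ)/def2-SVP, the barrier of the trifluoromethyl member moves by -4.8 kcal/mol, that of the fluoro member by -4.1 kcal/mol: the gap (the fluoro member's barrier less the trifluoromethyl member's) goes from -11.9 kcal/mol to -11.2 kcal/mol and so moves by 0.7 kcal/mol.

Across 461 counted pairs of 357 reactions in this class, 5.6 kcal/mol is the median size of a barrier's move and 0.7 kcal/mol that of a gap's; eight of ten gaps move by 1.4 kcal/mol or less; among the 356 pairs with a called gap at B3LYP/def2-SVP the order is the same at B3LYP-D3(BJ)/def2-SVP for 318, the other way round for 1 and too close to call for 37; this pair is among those counted.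

Where a further pair of the class comes in, what the gap is at B3LYP/def2-SVP serves as the estimate at B3LYP-D3(BJ)/def2-SVP, and eight of ten stay within 1.4 kcal/mol of that; a single barrier is another matter: its median move, 5.6 kcal/mol, is at least twice the gap's, 0.7 kcal/mol; these numbers are on the change of level alone, not on how true either level is.

This pair's own move of the gap, 0.7 kcal/mol, lies within the 1.4 kcal/mol that covers eight cases of ten; the order of the two holds, with the fluoro member the lower at B3LYP/def2-SVP as at B3LYP-D3(BJ)/def2-SVP.

How often such an estimate holds was counted on some computed cases of the class; for further cases it may hold less often.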